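Groups sit on or beside the reacting atoms of both molecules in the reaction as drawn, `O=c1o[cH:5][c:7](-c2ccccc2)[cH:3][cH:4]1.CO[C:9]#[CH:2]>>CO[C:9]1=[CH:2][C@H:5]2OC(=O)[C@@H:4]1[CH:3]=[C:7]2c1ccccc1`. The step drawn here, read from left to right, is a Diels-Alder reaction of a 2-pyrone with an alkyne.

The pyrone `O=c1[cH:4][cH:3][c:7](-c2ccccc2)[cH:5]o1` is a six-membered ring of five carbons and one oxygen, and its carbonyl carbon lies between that ring oxygen and C4. C4 and C3 each bear one hydrogen, and so does C5, which is bonded directly to the ring oxygen. C7 carries the phenyl group and stands between C3 and C5. The alkyne `[CH:2]#[C:9]OC` has two carbons joined by a triple bond: C9 carries the methoxy group through its oxygen, and C2 carries one hydrogen. As drawn, the four carbons C4, C3, C7 and C5 make up the diene, with double bonds C4-C3 and C7-C5 and a single bond C3-C7 between them.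

Two bonds form: C4-C9 joins the methoxy-bearing alkyne carbon to the ring carbon beside the carbonyl, and C5-C2 joins the hydrogen-bearing alkyne carbon to the ring carbon beside the ring oxygen. C4-C3 and C7-C5 each drop to a single bond, C3-C7 rises to a double bond, and C9-C2 goes from a triple to a double bond. The product `CO[C:9]1=[CH:2][C@H:5]2OC(=O)[C@@H:4]1[CH:3]=[C:7]2c1ccccc1` is bicyclic: a new six-membered carbocycle of C4, C9, C2, C5, C7 and C3 holds two double bonds, and the oxygen and carbonyl carbon of the lactone now bridge C4 and C5, each of which bears one hydrogen.

Barriers from the separated molecules, in electronic energy, in the gas phase, on geometries optimised at B3LYP-D3(BJ)/def2-SVP. This step's barrier reads 25.1 kcal/mol at B3LYP/def2-SVP and 16.8 kcal/mol at B3LYP-D3(BJ)/def2-SVP, a move by -8.3 kcal/mol. For that change the class's median is -9.9 kcal/mol over 163 steps computed alike; eight of ten lie between -11.0 kcal/mol and -8.7 kcal/mol; this step lies over the upper end of that span. Add the class's median to a barrier at B3LYP/def2-SVP: in eight of ten or more of these steps the sum lay within 1.2 kcal/mol of the barrier at B3LYP-D3(BJ)/def2-SVP; on a next step of the class allow for as much. For this step the sum did not come within the allowance: 15.2 kcal/mol, 1.6 kcal/mol from its barrier at B3LYP-D3(BJ)/def2-SVP; with nothing added the two barriers lie 8.3 kcal/mol apart; this step is one of the 163 steps counted.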